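In the reactant `C[Se@@:2](=[O:4])[CH2:3]/[CH:6]=[CH:8]/c1ccccc1F` the selenium atom Se2 carries three groups as drawn: a methyl group, a doubly bonded oxygen O4 and the methylene carbon C3. C3 stands next to the double bond between C6 and C8, which is drawn trans. C6 carries one hydrogen. C8, at the other end of this three-carbon chain, carries one hydrogen and an ortho-fluorophenyl ring, with the fluorine on the ring carbon adjacent to the one joined to C8. The step as drawn, with its reacting atoms labelled, is `C[Se@@:2](=[O:4])[CH2:3]/[CH:6]=[CH:8]/c1ccccc1F>>C[Se:2][O:4][C@@H:8](c1ccccc1F)[CH:6]=[CH2:3]`. As drawn, from left to right, this step is a [2,3]-sigmatropic rearrangement of an allylic sulfoxide or selenoxide (the Mislow-Evans type).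

Five atoms take part in the bond changes: Se2, O4, C3, C6 and C8. On the selenium side, C3-Se2 breaks and Se2-O4 drops to a single bond. Along the chain, C6-C3 rises to a double bond and C8-C6 drops to a single bond. C8-O4 forms, joining the oxygen to the aryl-bearing carbon at the opposite end of the chain from C3. At the saddle point these reacting atoms form a ring of five atoms. New in the product `[CH2:3]=[CH:6][C@@H:8]([O:4][Se:2]C)c1ccccc1F` are the link from selenium through O4 to C8 and a terminal vinyl group made up of C6 and C3; C8 now bears the oxygen, the aryl ring, its hydrogen and that vinyl group. The drawing marks Se2 as a stereocentre in the reactant and C8 as a stereocentre in the product.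

The geometries come from B3LYP-D3(BJ)/def2-SVP; the barriers, electronic energies in the gas phase, count from the reactant at its lowest located minimum. Between B3LYP/def2-SVP and B3LYP-D3(BJ)/def2-SVP this step's barrier moves by -1.4 kcal/mol: from 9.4 kcal/mol to 8.0 kcal/mol. Its class, 99 steps computed alike, has a median of -0.8 kcal/mol for that change, with eight of ten from -1.5 kcal/mol to +0.1 kcal/mol: this step lies inside that span. What to allow for on a next step of this class computed alike: 0.9 kcal/mol around the barrier at B3LYP/def2-SVP with the class's median added, as in eight of ten or more of these steps. On this step itself 9.4 kcal/mol with the median added gives 8.6 kcal/mol, 0.6 kcal/mol from the 8.0 kcal/mol at B3LYP-D3(BJ)/def2-SVP: within that allowance; with nothing added the two barriers lie 1.4 kcal/mol apart; this step is itself among the 99 steps counted.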